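`CC(O[CH:1]=O)[C:2](=O)[CH2:5]O`

Notes on a double swap between two carbonyl carbons. C1 belongs to a formate ester: it carries H1, a double-bonded oxygen and the ester oxygen. That ester oxygen sits on a methine carbon, which also bears a methyl group. The same methine carbon is bonded to C2, a ketone carbon. C5, the hydroxymethyl carbon, sits on C2. So C1 and C2 are linked through the ester oxygen and the methine carbon.

The reaction as drawn: `CC(O[CH:1]=O)[C:2](=O)[CH2:5]O>>CC(O[C:1](=O)[CH2:5]O)[CH:2]=O`

C2-H1 and C5-C1 form; C1-H1 and C5-C2 break. H1 goes from C1 to C2, and C5 goes from C2 to C1. The formate ester and ketone become a hydroxyacetate ester and an aldehyde, with C2 as the aldehyde carbon. C1, H1, C2 and C5 form a ring of four atoms at the transition state.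

The forecaster reasoned that both carbonyl groups must pyramidalize and that H1 must move as a hydride between two electron-poor carbons. The forecaster judged the double transfer costly. The forecaster expected one saddle and no intermediate, since nothing in the molecule should stabilize a charge-separated species. The light hydrogen should move first, with C2-H1 changing ahead of C5-C1. C1 should then gain acylium-like character and C2 should become alkoxide-like. That imbalance should push C5 across from C2 to C1 in the later part of the same descent. The path would thus run in two stages through one saddle. The forecaster argued that reactant and product should be of similar stability, and it expected a transition state near the middle.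

Now the path itself. What follows is electronic energy at B3LYP-D3(BJ)/def2-SVP in the gas phase wherever nothing else is named, with each barrier counted from the minimum at the reactant end of the path. The charges are IAO charges and the bond orders are of Wiberg's kind, in the IAO basis.

Look at C1-H1 and C5-C2: 24% into the stretch of the path in which the bonds change, the electronic energy at B3LYP-D3(BJ)/def2-SVP in the gas phase stands at 48.3 kcal/mol above the minimum at the reactant end of the path; C2-H1 is 1.99 Å long (bond order 0.03), C5-C1 is 2.42 Å long (0.07), C1-H1 is 1.10 Å long (0.86), C5-C2 is 1.98 Å long (0.64).

Where does the transition state lie? The transition state lies at 62% of the stretch of the path in which the bonds change. As for its position, the blind forecast that the transition state would be central holds: judged by how far the bond changes have come at the transition state, 48% on average (under 40% early, over 60% late), the transition state is central; the per cent of the stretch says where it lies on the way, which is another measure.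

How high is the saddle? The calculation gives a barrier in electronic energy above the minimum at the reactant end of the path at ωB97M-V/def2-TZVP//B3LYP-D3(BJ)/def2-SVP in the gas phase that comes to 87.3 kcal/mol. Beside it stands a barrier in electronic energy above the minimum at the reactant end of the path at B3LYP-D3(BJ)/def2-SVP in the gas phase that comes to 84.6 kcal/mol. The blind forecast of 62.0 kcal/mol for the barrier in electronic energy above the minimum at the reactant end of the path at B3LYP-D3(BJ)/def2-SVP in the gas phase came out 22.6 kcal/mol too low.

Do the bonds change together or one after the other? Along the path C5-C2 changes before C2-H1. C5-C2 reaches half of its change at 41% of the stretch of the path in which the bonds change, and C2-H1 reaches half of its change at 67% of that stretch. Concerning the sequence of the two new bonds, the blind forecast that C2-H1 would change before C5-C1 along the path stays open: the calculation does not settle it. The forecast that the path would run in two stages does not hold: the path has a single stage.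

Now watch C2-H1 and C5-C1: 98% into the stretch of the path in which the bonds change, the electronic energy at B3LYP-D3(BJ)/def2-SVP in the gas phase stands at 36.5 kcal/mol above the minimum at the reactant end of the path; C2-H1 is 1.13 Å long (bond order 0.85), C5-C1 is 1.64 Å long (0.85), C1-H1 is 1.97 Å long (0.03), C5-C2 is 2.41 Å long (0.04).

At 98% of that stretch the path is not yet at its end: the energy there lies 34.9 kcal/mol above the minimum at the product end of the path. Last comes a reaction energy of 1.6 kcal/mol in electronic energy between the minima at the two ends of the path at B3LYP-D3(BJ)/def2-SVP in the gas phase.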